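Exam question: how high is the barrier of the step `C[Si](C)(C)[C@H:1]([CH2:9][CH:3]=[CH2:5])[C:6](F)=[CH2:4]>>C[Si](C)(C)/[CH:1]=[C:6](\F)[CH2:4][CH2:5][CH:3]=[CH2:9]`, and how far does that number differ from one level of theory to another?

The bond C5-C4 has to form, and the bond C9-C1 has to break. Reading along the carbon chain of the reactant, C4 is doubly bonded to C6, C6 carries the fluorine and is joined to C1, C1 carries the trimethylsilyl group and is joined to C9, C9 is joined to C3, and C3 is doubly bonded to C5. The new bond links the two ends of this chain of six carbons, and the chain is cut at its middle. C1-C6 rises to a double bond, C3-C9 rises to a double bond, C5-C3 drops to a single bond, and C6-C4 drops to a single bond. As drawn, from left to right, this step is a Cope rearrangement.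

The saddle point of this step and the minima on both sides were optimised at B3LYP-D3(BJ)/def2-SVP in the gas phase, and at the saddle point the reacting atoms form a ring of six atoms, a boat. The other two levels are single points on those geometries. Three questions are open. How high does the saddle point lie at each level? What reaction energy does each level give? How far does each single-point barrier stand from the barrier at the level of the geometries?

Here the level is B3LYP-D3(BJ)/def2-SVP in the gas phase, energies are told in electronic energy and a barrier is measured from the reactant at its lowest located minimum, save where something else is named. For the saddle point on its own geometry level, the calculation gives a barrier of 35.5 kcal/mol in electronic energy above the reactant at its lowest located minimum at B3LYP-D3(BJ)/def2-SVP in the gas phase. The first single point returns a barrier of 40.3 kcal/mol in electronic energy above the reactant at its lowest located minimum at M06-2X/def2-TZVP//B3LYP-D3(BJ)/def2-SVP in the gas phase. The second single point yields a barrier of 42.4 kcal/mol in electronic energy above the reactant at its lowest located minimum at ωB97X-D/6-311+G(d,p)//B3LYP-D3(BJ)/def2-SVP in the gas phase.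

Now the two minima of the step. The level of the geometries assigns them a reaction energy of -3.3 kcal/mol in electronic energy between the reactant and the product, each at its lowest located minimum at B3LYP-D3(BJ)/def2-SVP in the gas phase. The first single point brings a reaction energy of -3.1 kcal/mol in electronic energy between the reactant and the product, each at its lowest located minimum at M06-2X/def2-TZVP//B3LYP-D3(BJ)/def2-SVP in the gas phase. The second single point comes to a reaction energy of -2.8 kcal/mol in electronic energy between the reactant and the product, each at its lowest located minimum at ωB97X-D/6-311+G(d,p)//B3LYP-D3(BJ)/def2-SVP in the gas phase.

That leaves the barrier again, and the gap between levels. With B3LYP-D3(BJ)/def2-SVP as the reference, M06-2X/def2-TZVP//B3LYP-D3(BJ)/def2-SVP gives a barrier, counted from the reactant at its lowest located minimum, that is 4.8 kcal/mol higher, in electronic energy in the gas phase. For the second single point, with B3LYP-D3(BJ)/def2-SVP as the reference, ωB97X-D/6-311+G(d,p)//B3LYP-D3(BJ)/def2-SVP gives a barrier, counted from the reactant at its lowest located minimum, that is 6.9 kcal/mol higher, in electronic energy in the gas phase.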